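Which groups sit on or next to the reacting atoms of `C[S@:6](=O)[O:5][CH2:9][C:4]#[C:1]c1cccnc1>>C[S@:6](=O)(=[O:5])[C:1](c1cccnc1)=[C:4]=[CH2:9]`? S6 carries a methyl group and an unlabelled oxygen drawn with a double bond, and a single bond joins it to O5. O5 is bound to the methylene carbon C9, and C9 to the alkyne carbon C4. C4 is joined by a triple bond to C1, and C1 bears a pyridine ring through a ring carbon one atom removed from the ring nitrogen.

As drawn, from left to right, this step is a [2,3] rearrangement of a propargyl sulfinate to an allenyl sulfone.

What is the molecule on the right? In `[CH2:9]=[C:4]=[C:1](c1cccnc1)[S:6](C)(=O)=[O:5]`, S6 bears the methyl group, two doubly bound oxygens, one of them O5, and the carbon C1. C1 also carries the pyridine ring and is doubly bound to C4, and C4 is doubly bound to C9. C4 is the middle carbon of the allene, and C9 is its methylene end.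

Which bonds are new and which are gone? C1-S6 forms, a new bond between sulfur and the ring-bearing carbon. C9-O5 breaks, and C9 has no oxygen on the right.

Which bonds join the same atoms on both sides but are drawn differently? O5-S6 rises to a double bond, and C4-C9 rises to a double bond. C1-C4 is drawn triple on the left and double on the right.

The two levels differ in how the energy is computed, not in the structures: the geometries are those of B3LYP-D3(BJ)/def2-SVP; by reaction energy is meant the difference between the reactant and the product, each at its lowest located minimum; the comparison is of electronic energies in the gas phase.

This step's reaction energy reads -9.0 kcal/mol at M06-2X/def2-TZVP and -12.1 kcal/mol at ωB97M-V/def2-TZVP; the shift is -3.1 kcal/mol.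

Within the class, over 78 counted steps, the shift has its median at -3.1 kcal/mol; -3.6 kcal/mol to -2.5 kcal/mol holds eight of ten; among those counted, this step lies inside that span.

On a further step of the class, the class's rule gives that step's reaction energy at ωB97M-V/def2-TZVP as the one at M06-2X/def2-TZVP less 3.1 kcal/mol, allowing 0.6 kcal/mol, that span's farthest reach from its median; the margin is on the shift between the two levels alone, not on how accurate either level is.

Worked on this step, -9.0 kcal/mol less 3.1 kcal/mol makes -12.1 kcal/mol: the value at ωB97M-V/def2-TZVP, to the tenth.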